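Which bonds have to be made and broken in `C[N+:1](=[CH2:3])[N-:4]C(=O)C(F)(F)F.C/[CH:6]=[CH:9]\[N+](=O)[O-]>>C[N:1]1[CH2:3][C@@H:6](C)[C@@H:9]([N+](=O)[O-])[N:4]1C(=O)C(F)(F)F`, and how far does the barrier of this step depend on the kind of calculation?

Two bonds have to be made, C3-C6 and N4-C9, and C3-N1 and C6-C9 each drop to a single bond. As drawn, from left to right, this step is a 1,3-dipolar cycloaddition of an azomethine imine to an alkene. Take the azomethine imine. Its central atom N1 carries a methyl group and the formal positive charge, and it is joined by a double bond to the methylene carbon C3 and by a single bond to N4. N4 carries the formal negative charge and a trifluoroacetyl group, whose carbonyl carbon is bonded straight to N4 and whose other carbon holds three fluorines. The alkene has its double bond between C6 and C9. C6 bears a methyl group and one hydrogen, C9 bears a nitro group and one hydrogen, and the methyl and nitro groups are drawn cis to each other. The methylene end C3 of the one molecule bonds to the methyl-bearing C6 of the other, and N4 bonds to the nitro-bearing C9. New in the product is a five-membered ring that holds both nitrogens side by side, and neither of them bears a formal charge any more. C6 and C9 are stereocentres in the product as drawn.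

Both barriers are electronic energies in the gas phase, counted from the separated molecules, on geometries from B3LYP-D3(BJ)/def2-SVP. The path computed for this step runs through the exo saddle point, though the endo one is lower in energy. This step's barrier is 13.8 kcal/mol at M06-2X/def2-TZVP and 13.2 kcal/mol at ωB97M-V/def2-TZVP: it moves by -0.6 kcal/mol. Its class, 339 steps computed alike, has a median of -0.7 kcal/mol for that change, with eight of ten from -1.2 kcal/mol to -0.1 kcal/mol: this step lies inside that span. On a next step computed alike the M06-2X/def2-TZVP barrier and the class's median together estimate the barrier that ωB97M-V/def2-TZVP would give, allowance 0.6 kcal/mol: in the class itself that held for eight of ten or more of the steps. On this step itself the barrier at M06-2X/def2-TZVP lies 0.6 kcal/mol from the one at ωB97M-V/def2-TZVP; the median added brings it to 13.1 kcal/mol, 0.1 kcal/mol away: within the allowance. This step is itself among the 339 steps counted.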